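The forecaster saw the structures, the bonds that change, the level and the medium. It saw no number of the calculation: no length, no charge, no energy. I begin where it began, with the drawing. I write the step down: `COc1cccc([C@@:5]2(C)[CH:8]=[CH:6][CH2:3][S:7]2(=O)=O)c1>>COc1cccc(/[C:5](C)=[CH:8]\[CH:6]=[CH2:3])c1.O=[S:7]=O`. As drawn, from left to right, this step is a cheletropic loss of sulfur dioxide from a 3-sulfolene to a diene.

I read the left side. The ring has five atoms. One of them is a sulfur bearing two oxygens. S7 is joined to C5 and to C3. C5 is quaternary: it carries a methyl group, a methoxyphenyl ring, C8 and S7. C3 is a plain methylene carbon. C8 and C6 share the one double bond of the ring.

Now the right side. Sulfur dioxide stands apart, and a chain of four carbons remains. Two bonds break: C5-S7 and C3-S7. C5-C8 rises to a double bond. C6-C3 rises to a double bond. C8-C6 drops to a single bond. That is all the drawing gives me.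

I take the forecaster's questions in turn. How high is the barrier? The forecaster assumed that an unsubstituted ring would need vigorous heating. The aryl ring and the methyl group on C5 should lower the barrier for this ring. How long are the two bonds at the top? The forecaster reasoned that the two ends of the ring are unequal. Partial cationic or radical character on C5 should be stabilised by those two groups. The forecaster expected C5-S7 to be considerably longer than C3-S7. Both bonds should be well stretched and still within bonding range of S7. And the look of the transition state? The forecaster judged that both bonds would stay partly intact there. The transition state should then sit centrally along the path.

Now the calculation, one item at a time. I start at C5, the substituted end of the ring. Along the path the calculation has C5-S7 at 1.91 Å at the reactant end of the path and C5-S7 at 2.49 Å at the transition state. The forecast of 2.60 Å for C5-S7 is 0.11 Å longer than the calculated value and counts as a hit.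

I move to the methylene end. The optimised structures have C3-S7 at 1.84 Å at the reactant end of the path and C3-S7 at 2.23 Å at the transition state. The forecast of 2.35 Å for C3-S7 is 0.12 Å longer than the calculated value and counts as a hit. Setting the two side by side, C5-S7 at the transition state, 2.49 Å, is longer than C3-S7, 2.23 Å.

Lengths are one measure. I want a second one, so I turn to bond orders and charges. The bond orders are of Wiberg's kind, in the IAO basis and the charges are IAO charges, at B3LYP-D3(BJ)/def2-SVP. For the two bonds to sulfur I note C5-S7 with a bond order of 0.24 at the transition state and C3-S7 with a bond order of 0.39. The chain of four carbons carries C5-C8 with a bond order of 1.33, C6-C3 with a bond order of 1.34 and C8-C6 with a bond order of 1.52.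

How far have the bonds to sulfur come? C5-S7 stands at 67% of its change in bond order, and C3-S7 stands at 48% of its change in bond order. The two breaking bonds have made 58% of their change in bond order on average, with a synchronicity of 0.84 at the transition state. The blind forecast that the transition state would be central holds: this is a central transition state. Along the path the bonds change in one stage.

I check the sulfur next. S7 carries 1.86 e on S7 at the reactant end of the path and then 1.48 e on S7 at the transition state. At the methylene end, C3 carries -0.44 e on C3 at the reactant end of the path and then -0.35 e on C3 at the transition state.

Energy remains, and I have kept it for the end. Unless something else is named, an energy here is an electronic energy at ωB97M-V/def2-TZVP on geometries from B3LYP-D3(BJ)/def2-SVP in the gas phase, and a barrier is counted from the minimum at the reactant end of the path. The step as a whole carries a reaction energy in electronic energy between the minima at the two ends of the path at ωB97M-V/def2-TZVP//B3LYP-D3(BJ)/def2-SVP in the gas phase that comes to 10.8 kcal/mol. Now the climb itself. The calculation gives a barrier of 31.6 kcal/mol in electronic energy above the minimum at the reactant end of the path at ωB97M-V/def2-TZVP//B3LYP-D3(BJ)/def2-SVP in the gas phase. The blind forecast of 31.0 kcal/mol for the barrier in electronic energy above the minimum at the reactant end of the path at ωB97M-V/def2-TZVP//B3LYP-D3(BJ)/def2-SVP in the gas phase lies 0.6 kcal/mol under the calculated value and counts as a hit.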